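`FC(F)(F)[C:8]1=[C:7](C(F)(F)F)[C@@:5]2(c3ccc(Br)cc3)O[C@@H:3]1[CH:6]=[CH:4]2`

C5-C7 and C3-C8 are the bonds at stake in `FC(F)(F)[C:8]1=[C:7](C(F)(F)F)[C@@:5]2(c3ccc(Br)cc3)O[C@@H:3]1[CH:6]=[CH:4]2>>FC(F)(F)[C:8]#[C:7]C(F)(F)F.Brc1ccc(-[c:5]2o[cH:3][cH:6][cH:4]2)cc1`: both break, and the drawing marks no bond as forming. The step drawn here, read from left to right, is a retro-Diels-Alder loss of an alkyne from a 7-oxanorbornadiene to a furan.

Reading the reactant, for later me: the bridging oxygen links C3 and C5, C5 carries the bromophenyl group, C3 carries a hydrogen, and C7 and C8 each carry a trifluoromethyl group. The oxygen stays bonded to both bridgehead carbons and ends up in the five-membered ring of the furan. Other drawn changes come with the two breaking bonds. C5-C4 rises to a double bond, and so does C6-C3. C4-C6 drops to a single bond. On the other fragment, C8-C7 rises to a triple bond.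

Setup: the saddle point and the minima on both sides were optimised at B3LYP-D3(BJ)/def2-SVP, and every other level here is a single point on those structures. Open questions: how high is the saddle point at the geometry's own level, what do the other levels give on the same structures, and how far does each stand from the first number?

Energies are given in electronic energy at B3LYP-D3(BJ)/def2-SVP in the gas phase, unless something else is named, and a barrier is counted from the reactant at its lowest located minimum. The saddle point of this retro step carries a 28.4 kcal/mol barrier in electronic energy above the reactant at its lowest located minimum at B3LYP-D3(BJ)/def2-SVP in the gas phase. The first single point gives a 29.2 kcal/mol barrier in electronic energy above the reactant at its lowest located minimum at B3LYP/6-31G(d)//B3LYP-D3(BJ)/def2-SVP in the gas phase. Switching to the next level, the same structures carry a 36.6 kcal/mol barrier in electronic energy above the reactant at its lowest located minimum at ωB97X-D/def2-SVP//B3LYP-D3(BJ)/def2-SVP in the gas phase. The remaining single point gives a 34.5 kcal/mol barrier in electronic energy above the reactant at its lowest located minimum at ωB97X-D/def2-TZVP//B3LYP-D3(BJ)/def2-SVP in the gas phase.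

Now the far end of the step, the alkyne and the furan as separate molecules against the reactant. The geometry's own level has a reaction energy in electronic energy between the separate, relaxed molecules of the two sides at B3LYP-D3(BJ)/def2-SVP in the gas phase that comes to 19.9 kcal/mol. Next in the same order stands a reaction energy in electronic energy between the separate, relaxed molecules of the two sides at B3LYP/6-31G(d)//B3LYP-D3(BJ)/def2-SVP in the gas phase that comes to 10.5 kcal/mol. The third entry is a reaction energy in electronic energy between the separate, relaxed molecules of the two sides at ωB97X-D/def2-SVP//B3LYP-D3(BJ)/def2-SVP in the gas phase that comes to 25.9 kcal/mol. The fourth is a reaction energy in electronic energy between the separate, relaxed molecules of the two sides at ωB97X-D/def2-TZVP//B3LYP-D3(BJ)/def2-SVP in the gas phase that comes to 19.2 kcal/mol.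

Back to the barrier, for the shifts, level by level. For the first single point, set against B3LYP-D3(BJ)/def2-SVP, B3LYP/6-31G(d)//B3LYP-D3(BJ)/def2-SVP moves the barrier, counted from the reactant at its lowest located minimum, by 0.8 kcal/mol, which counts as about the same, both in electronic energy in the gas phase. For the second, set against B3LYP-D3(BJ)/def2-SVP, ωB97X-D/def2-SVP//B3LYP-D3(BJ)/def2-SVP raises the barrier, counted from the reactant at its lowest located minimum, by 8.2 kcal/mol, both in electronic energy in the gas phase. For the third, set against B3LYP-D3(BJ)/def2-SVP, ωB97X-D/def2-TZVP//B3LYP-D3(BJ)/def2-SVP raises the barrier, counted from the reactant at its lowest located minimum, by 6.2 kcal/mol, both in electronic energy in the gas phase.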